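`[H]/[C-:6]=[NH+:3]/C(N)N(C)C[CH3:4]`

The forecaster thought first of a carbene hidden in the drawn charges. The forecaster reasoned that C6 would act with carbene character and insert into a bond to hydrogen at the far carbon.

I check the drawing myself. The reactant is `[H]/[C-:6]=[NH+:3]/C(N)N(C)C[CH3:4]`. C6 carries the negative formal charge. N3 next to it carries the positive one. C4 is the terminal carbon of the ethyl group on the other nitrogen, and H4 sits on it. The product is `CN1C[CH2:4][CH2:6][NH:3]C1N`. It is a six-membered ring with no formal charges. I list the changes. C6-H4 forms. C6-C4 forms. C4-H4 breaks. Three atoms do the work, and they make a ring of three at the saddle point.

Now the forecaster's barrier. The forecaster argued that the neighbouring nitrogen would steady the carbene and blunt its appetite for an unactivated primary bond to hydrogen. It reasoned that the chain should have to bend round so that the three atoms can meet. The forecaster concluded that insertion should be harder than for a bare carbene.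

Next the geometry. The forecaster pictured the hydrogen transfer as advanced, with the contact between the two carbons expected to be only beginning. The forecaster judged that a strong release of energy should pull the saddle point toward the reactant side. Weighing the two, the forecaster concluded that the transition state would be central.

That is the forecast. I turn to the saddle point itself. The calculation gives 1.18 Å for C6-H4 and 2.29 Å for C6-C4 and 1.48 Å for C4-H4 at the transition state. I need a scale for how much bonding that is: the bond orders are of Wiberg's kind, in the IAO basis and the charges are IAO charges, at B3LYP-D3(BJ)/def2-SVP on the data set's geometries. On that scale the calculation gives a C6-H4 bond order of 0.67 at the transition state and a C4-H4 bond order of 0.27. For the two carbons it gives a C6-C4 bond order of 0.54. The neighbour matters to me too, and there the calculation gives a C6-N3 bond order of 1.32. On how far each has come: C6-H4 stands at 70% of its change in bond order, and C4-H4 stands at 71% of its change in bond order. For the carbon pair, C6-C4 stands at 53% of its change in bond order. I set the two new bonds side by side: C6-H4 is further along than C6-C4 at the transition state. Over the whole set, on average the three forming and breaking bonds stand at 65% of their change in bond order at the transition state.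

Now I need energies, and a convention for them: energies are given in electronic energy at B3LYP-D3/TZVP in the gas phase, unless something else is named, and a barrier is counted from the reactant as the data set optimised it on its own. The saddle point and the energies, at B3LYP-D3/TZVP, come from the RGD1 data set, which assigned the saddle point to this reaction with a trained classifier and reports no path followed from it at a DFT level; ours, on the data set's geometries, are the bond orders and charges, at B3LYP-D3(BJ)/def2-SVP. The climb comes out in the calculation as a barrier of 34.3 kcal/mol in electronic energy at B3LYP-D3/TZVP in the gas phase (above the reactant as the data set optimised it on its own). Between the two sides the calculation gives a reaction energy of -46.3 kcal/mol in electronic energy at B3LYP-D3/TZVP in the gas phase (between the molecules of the two sides, each as the data set optimised it on its own). For the back reaction it gives an 80.7 kcal/mol reverse barrier in electronic energy at B3LYP-D3/TZVP in the gas phase (above the product as the data set optimised it on its own).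

I go through the items one by one. On the height: the blind forecast of 31.0 kcal/mol for the barrier in electronic energy at B3LYP-D3/TZVP in the gas phase (above the reactant as the data set optimised it on its own) came out 3.3 kcal/mol too low. On the new bond to hydrogen: the blind forecast of 1.30 Å for C6-H4 at the transition state came out 0.12 Å too long, which counts as a hit. On the two carbons: the forecast of 2.30 Å for C6-C4 came out 0.01 Å too long, which counts as a hit. On the place of the saddle point: the blind forecast that the transition state would be central does not hold: this is a late transition state.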